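In `C=[CH:8][N:2](N)[CH2:5][N:4](N)N>>N[N:2]=[CH2:5].C=[CH:8][N:4](N)N`, N4-C8 forms, N2-C8 breaks, C5-N4 breaks and C5-N2 rises to a double bond. Sorted by what happens to the bonds, this step stands with steps that start from one molecule, from a public data set, recomputed alike, in which likewise a carbon-nitrogen bond forms, two carbon-nitrogen bonds break and a carbon-nitrogen single bond becomes a double bond. Of a structure only the changing bonds, and which of them have an atom in common, decide on membership; 10 non-hydrogen atoms is the largest member's size. The starting material, `C=[CH:8][N:2](N)[CH2:5][N:4](N)N`, is an open chain with no ring. Its centre is C5, a methylene carbon bonded to N2 and N4. N2 carries an amino group and a vinyl group. C8 is the vinyl carbon bonded to nitrogen, with one hydrogen on it and a terminal methylene beyond it. N4 carries two amino groups and has no hydrogen of its own. The vinyl group passes from N2 to N4, and the chain comes apart into two molecules. At the saddle point, the reacting atoms N2, C5, N4 and C8 form a ring of four atoms. The products are `[CH2:5]=[N:2]N`, with its new carbon-nitrogen double bond between C5 and N2, and `C=[CH:8][N:4](N)N`, where N4 now bears the vinyl group beside its two amino groups. Electronic energies in the gas phase, barriers from the minimum at the reactant end of the path; both levels on geometries from B3LYP-D3(BJ)/def2-SVP. -1.3 kcal/mol: by so much this step's barrier moves from B3LYP-D3(BJ)/def2-SVP, 70.7 kcal/mol, to ωB97M-V/def2-TZVP, 69.4 kcal/mol. Among the 162 steps of its class computed alike the median move is +0.1 kcal/mol; between -2.4 kcal/mol and +4.5 kcal/mol lie eight of ten: this step lies inside that span. In the median the class hardly moves, by +0.1 kcal/mol: what matters is the allowance; for a next step computed alike expect the barrier at ωB97M-V/def2-TZVP within 4.4 kcal/mol of its barrier at B3LYP-D3(BJ)/def2-SVP plus the class's median: the sum lay that near in eight of ten or more of the steps counted. This step's own barriers, 70.7 kcal/mol at B3LYP-D3(BJ)/def2-SVP and 69.4 kcal/mol at ωB97M-V/def2-TZVP, differ by 1.3 kcal/mol; once the median is added the distance is 1.4 kcal/mol (the sum: 70.8 kcal/mol): within the allowance; on this step the median added makes the miss larger, not smaller. The 162 steps counted include this step.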